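The bonds to be made and the bonds to lose order are named by the atom labels of the reaction as drawn: `C/[N:5]=[N+:8](\C)[N-:4]C(=O)C(F)(F)F.C[C:2](CC#N)=[CH2:7]>>C[N:5]1[N:8](C)[N:4](C(=O)C(F)(F)F)[C@@:2](C)(CC#N)[CH2:7]1`. The step drawn here, read from left to right, is a 1,3-dipolar cycloaddition of an azimine to an alkene.

The azimine `C/[N:5]=[N+:8](\C)[N-:4]C(=O)C(F)(F)F` is an open chain of three nitrogen atoms, N5, N8 and N4. N5 carries a methyl group and is joined by a double bond to N8. N8 carries another methyl group and the formal positive charge, and a single bond links it to N4. N4 carries the formal negative charge and a trifluoroacetyl group, whose carbonyl carbon is bonded directly to that nitrogen. The alkene `[CH2:7]=[C:2](C)CC#N` has a double bond between C2 and C7, and its two ends differ: C7 is a methylene end, bearing two hydrogens, while C2 bears a methyl group and a cyanomethyl group. Two bonds form, and each joins an end of the nitrogen chain to an end of the alkene. N5-C7 is a new bond from the methyl-bearing terminal nitrogen to the methylene end, and N4-C2 is a new bond from the acylated nitrogen to the disubstituted carbon. N5-N8 drops to a single bond, and C7-C2 drops to a single bond. N8 takes part in neither new bond. The product `C[N:5]1[CH2:7][C@:2](C)(CC#N)[N:4](C(=O)C(F)(F)F)[N:8]1C` holds a new five-membered ring of three nitrogens and two carbons, is formally neutral at every atom, and has in C2 a new stereocentre, drawn as one configuration, which bears N4, C7, the methyl group and the cyanomethyl group.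

Counted from the separated molecules: electronic energies, gas phase, geometries from B3LYP-D3(BJ)/def2-SVP throughout. Between B3LYP-D3(BJ)/def2-SVP and ωB97M-V/def2-TZVP this step's barrier moves by +9.7 kcal/mol: from 3.5 kcal/mol to 13.2 kcal/mol. Over 154 steps of the class, computed alike, that change has a median of +7.6 kcal/mol; its middle eight tenths run from +5.4 kcal/mol to +9.5 kcal/mol: this step lies over the upper end of that span. The barrier at B3LYP-D3(BJ)/def2-SVP with the class's median added came within 2.2 kcal/mol of the barrier at ωB97M-V/def2-TZVP in eight of ten or more of these steps: allow for as much on a next step of the class. Held against this step: the sum, 11.1 kcal/mol, lies 2.1 kcal/mol from the barrier at ωB97M-V/def2-TZVP, 13.2 kcal/mol: inside the allowance.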